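I begin with the frontier orbitals of the two molecules, where partner A is `c1coc([Se:4]c2ncco2)n1`, which bears Se4, and partner B is `CC(C)[C:2](=[O:6])[O:7][OH:9]`, which bears C2, H9, O6, O7 and O9. The calculation places the HOMO of partner A at -6.3 eV at B3LYP-D3(BJ)/def2-SVP and the HOMO of partner B at -7.8 eV at B3LYP-D3(BJ)/def2-SVP. Their empty counterparts are the LUMO of partner A at -1.0 eV at B3LYP-D3(BJ)/def2-SVP and the LUMO of partner B at -0.3 eV at B3LYP-D3(BJ)/def2-SVP. The gap from the HOMO of partner B to the LUMO of partner A at B3LYP-D3(BJ)/def2-SVP, 6.8 eV, is larger than the gap from the HOMO of partner A to the LUMO of partner B at B3LYP-D3(BJ)/def2-SVP, 5.9 eV.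

The step as drawn is `c1coc([Se:4]c2ncco2)n1.CC(C)[C:2](=[O:6])[O:7][OH:9]>>c1coc([Se:4](c2ncco2)=[O:9])n1.CC(C)[C:2]([OH:6])=[O:7]`. As drawn, from left to right, this step is an oxidation of a selenide to the selenoxide by a peracid.

Now the drawing. Se4 carries two identical rings, each joined through the carbon that lies between ring oxygen and ring nitrogen. On the other molecule an isopropyl group sits on C2, which holds O6 by a double bond and O7 by a single bond, and the chain runs on from O7 to O9 and H9. Se4-O9 and H9-O6 form, and O9-H9 and O9-O7 break. O7-C2 rises to a double bond and C2-O6 drops to a single bond. Which partner gives electrons as O9 reaches Se4? How far has each of the four bonds come at the saddle point? Does H9 move in the same stretch of the path as O9, or does it wait?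

Bond orders are Wiberg bond orders in the IAO basis and charges are IAO charges, at B3LYP-D3(BJ)/def2-SVP. On the charge, partner A has given up 0.49 e of charge at the transition state, and partner B has taken up 0.49 e of charge at the transition state. Se4 itself carries a charge of 0.34 e on Se4 at the reactant end of the path, and then a charge of 0.69 e on Se4 at the transition state.

The two bonds that break begin as O9-O7 at 1.43 Å at the reactant end of the path and O9-H9 at 0.99 Å. The optimised saddle point has Se4-O9 at 2.14 Å and H9-O6 at 1.60 Å and O9-H9 at 1.02 Å and O9-O7 at 1.90 Å at the transition state. Se4-O9 has covered 42% of the way to its product bond order, and O9-O7 has covered 54% of the way to its product bond order. For the hydrogen, H9-O6 has covered 17% of the way to its product bond order, and O9-H9 has covered 11% of the way to its product bond order. Along the path O9-H9 lags behind O9-O7, and along the path Se4-O9 changes before H9-O6. Along the path H9-O6 and O9-H9 change together. The path runs in one stage, and the saddle point is early.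

What remains is the height of the climb and where the step ends. The level is B3LYP-D3(BJ)/def2-TZVP//B3LYP-D3(BJ)/def2-SVP in the gas phase, the energies are given in electronic energy and a barrier is counted from the complex of the two partners, unless something else is named. The calculation arrives at a barrier of 16.3 kcal/mol in electronic energy above the complex of the two partners at B3LYP-D3(BJ)/def2-TZVP//B3LYP-D3(BJ)/def2-SVP in the gas phase. The path closes with a reaction energy that comes to -29.8 kcal/mol in electronic energy between the minima at the two ends of the path at B3LYP-D3(BJ)/def2-TZVP//B3LYP-D3(BJ)/def2-SVP in the gas phase.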